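The bonds to be made and broken stand at silicon in the labelled reaction `C[SiH:5](C)[CH2:1]/[CH:8]=[CH:7]/c1cccc(Cl)c1>>C[SiH:5](C)[C@@H:7](c1cccc(Cl)c1)[CH:8]=[CH2:1]`: Si5-C7 forms and Si5-C1 breaks. As drawn, from left to right, this step is a 1,3-silyl shift of an allylsilane.

The reactant, `C[SiH:5](C)[CH2:1]/[CH:8]=[CH:7]/c1cccc(Cl)c1`, is one open-chain molecule built around a three-carbon unit, C1, C8 and C7, with a silicon group at one end and an aromatic ring at the other. Si5 is bonded to C1, a methylene carbon, and carries two methyl groups and one hydrogen. C8 and C7 are joined by a double bond, drawn trans, and each of them bears one hydrogen. C7 also bears a chlorophenyl group: an aromatic ring with its chlorine meta to the point of attachment.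

The product, `[CH2:1]=[CH:8][C@H:7](c1cccc(Cl)c1)[SiH:5](C)C`, is an isomer of the reactant, and it contains the same three-carbon unit with its bonding rearranged. In the same step C1-C8 rises to a double bond, and C8-C7 drops to a single bond. The double bond has therefore moved from the aryl-bearing end of the unit to the other end, and the silicon group has moved the opposite way.

As drawn, C1 ends as a terminal methylene carbon with its two hydrogens, now doubly bonded to C8, which keeps its one hydrogen. C7 ends bearing its hydrogen, the chlorophenyl group, the silicon group and the vinyl group made up of C8 and C1. It is a stereocentre in the product, and the reaction is drawn with one configuration at that carbon.

The two ends of the step thus differ in the carbon that holds silicon: a methylene carbon in the reactant, and in the product a carbon that bears the aromatic ring. The reacting atoms are Si5, C1, C8 and C7. The two methyl groups and the hydrogen on Si5 are carried along unchanged, as are the aromatic ring and its chlorine.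

Counted from the minimum at the reactant end of the path, the energies are electronic, at B3LYP-D3(BJ)/def2-SVP in the gas phase; how far a bond has come is measured by the share made of its change in Wiberg bond order from end to end of the path. 47.3 kcal/mol up to the saddle point, +5.3 kcal/mol from end to end of the path. The saddle point has Si5-C7 at 2.39 Å (bond order 0.22) and Si5-C1 at 2.49 Å (bond order 0.18). The 45 steps of its class, computed alike, have a median of 52% for how far the two forming and breaking bonds have come at the saddle point, and eight of ten lie between 50% and 54%; here it is 53% on the mean: this step lies at the upper edge of that span, within a point of its end. Halved at the median of their reaction energies, +4.2 kcal/mol, these steps show a median of 51% at the saddle points of the less uphill half and of 53% in the other half: in this class the bonds have come less far at the saddle points of the less uphill steps; this step is of the more uphill half. The 116 classes computed alike, cut in three by their median reaction energies: in the most downhill third (-107.7 kcal/mol to -31.9 kcal/mol) the classes' saddle points lie at a median of 27%, in the middle third at 40%, in the third at the uphill end (-6.0 kcal/mol to +37.8 kcal/mol) at 51%; this step's class, at +4.2 kcal/mol, is of the last third; for related steps textbooks know this direction, the more downhill the earlier the saddle point, as the Hammond postulate. In 0 of every 100 steps of this step's class the bond that stands in Si5-C7's place is further along at the saddle point than the one in Si5-C1's, in 100 the other way round; in 0 the two are level or no call can be made; in this step Si5-C1 is the further along. In this step's class the bonds have come within 2 points of the class's median in eight of ten or more of the steps: so much to allow for on a next step of the class; less far the less uphill that next step is.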